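`O=[S:2]1(=O)[CH2:8][C:6](c2ccccc2)=[C:5](c2ncco2)[CH2:3]1>>O=[S:2]=O.c1ccc([C:6](=[CH2:8])[C:5](c2ncco2)=[CH2:3])cc1`

`O=C[C:5]1=[C:6](c2ccccc2)[CH2:8][S:2](=O)(=O)[CH2:3]1>>O=C[C:5]([C:6](c1ccccc1)=[CH2:8])=[CH2:3].O=[S:2]=O`

The two reactions shown share their class: either one, taken from left to right as drawn, is a cheletropic loss of sulfur dioxide from a 3-sulfolene to a diene.

Single change between the two structures: the group on C5. The oxazol-2-yl member has an oxazole ring there, bonded through the carbon that lies between its ring nitrogen and ring oxygen; the formyl member has a formyl group, bonded through its carbonyl carbon.

Left-hand side, both members: one molecule, a five-membered ring of one sulfur and four carbons, with two oxygens on the sulfur. Ring order is S2, C3, C5, C6, C8, with a double bond C6-C5 and a phenyl group on C6.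

Right-hand side, both members: two molecules. One is sulfur dioxide, holding S2. The other is an open-chain diene with the carbon sequence C8, C6, C5, C3.

Bond changes, the same for both members: C8-S2 breaks and C3-S2 breaks. C8-C6 rises to a double bond, C5-C3 rises to a double bond, and C6-C5 drops to a single bond.

Position of the changed group: directly on an atom whose bonds change, on both sides. C5 is an end of both C6-C5 and C5-C3. On the left-hand side C5 stands two bonds from S2; on the right-hand side the group is on the diene, and S2 is in the separate molecule.

What is compared throughout is the electronic reaction energy at B3LYP-D3(BJ)/def2-SVP; structures are not part of the comparison: reactants and products are the gas-phase ones in both media; for both members the reaction energy is taken between the separate, relaxed molecules of the two sides, right-hand side less left-hand side; lower means more negative or less positive, and a lower member is named only where the two differ by more than 1.0 kcal/mol.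

Taken in the gas phase, the reaction energy is 10.6 kcal/mol in the oxazol-2-yl member's case and 10.9 kcal/mol in the formyl member's; with a difference of 0.3 kcal/mol no lower member is named.

In a conductor-like polarizable continuum model of acetonitrile the reaction energy of the oxazol-2-yl member is 13.7 kcal/mol and that of the formyl member 15.1 kcal/mol: a difference of 1.4 kcal/mol, and the oxazol-2-yl member lies lower.

The formyl member's reaction energy less the oxazol-2-yl member's equals the energy of an exchange on paper, in which the formyl member's reaction runs forwards and the oxazol-2-yl member's backwards.

Putting the conductor-like model of acetonitrile in place of the gas phase shifts the oxazol-2-yl member's reaction energy by +3.1 kcal/mol and the formyl member's by +4.2 kcal/mol: the difference goes from +0.3 kcal/mol to +1.4 kcal/mol, a change of 1.1 kcal/mol.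

In this class, where 365 pairs of 285 reactions are counted, this change of medium shifts a reaction energy by 3.2 kcal/mol and the difference within a pair by 0.5 kcal/mol, median sizes; in eight pairs out of ten the difference changes by at most 0.9 kcal/mol; a lower member is named in the gas phase in 269 pairs; in the conductor-like model of acetonitrile that member stays lower in 258, gives way in none, and the call is too close in 11; this pair was itself counted.

Given a further pair from this class, take the difference in the conductor-like model of acetonitrile to be its value in the gas phase: within 0.9 kcal/mol of that value eight times out of ten; the lower member stays the lower in 258 of 269 pairs that can be ranked; the 0.5 kcal/mol of a difference compares with 3.2 kcal/mol for a reaction energy on its own: at least double; the accuracy of the continuum model is not what these counts test.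

This pair's own difference changes by 1.1 kcal/mol between the two settings, outside the rule's 0.9 kcal/mol; in the gas phase no lower member can be named, while in the conductor-like model of acetonitrile the oxazol-2-yl member lies lower.

How often such an estimate holds was counted on some computed cases of the class; for further cases it may hold less often.

The def2-SVP basis is too small for the bonds of oxidised sulfur. With the geometries unchanged, a better level, ωB97M-V/def2-TZVP, gives gas-phase reaction energies of +18.8 kcal/mol for the oxazol-2-yl member and +19.8 kcal/mol for the formyl member.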